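As drawn in `CNC(=O)[C@H:1](C)/[CH:4]=[CH:7]\[CH:6]=[CH2:5]>>CNC(=O)/[C:1](C)=[CH:4]\[CH:7]=[CH:6]/[CH3:5]`, the stereocentre C1 carries a methyl group, a methylamide carbonyl group and the hydrogen H1, and its fourth substituent is the carbon chain that runs through C4, C7 and C6 to C5. As drawn, from left to right, this step is a [1,5]-sigmatropic hydrogen shift. The reactant is an amide whose chain holds two conjugated double bonds, C4-C7 and C6-C5. C1 and C6 stand cis across C4-C7, and C5 is a methylene end. The reacting atoms form a stretch of five carbons, with C1 at one end and C5 at the other. H1-C1 breaks and H1-C5 forms. C1-C4 rises to a double bond, C4-C7 drops to a single bond, C7-C6 rises to a double bond, and C6-C5 drops to a single bond. In the product, C1 is a trigonal carbon with no hydrogen on it, and its new double bond to C4 is drawn with the amide carbonyl cis to C7. C5, now bearing the former H1, is a methyl group on the new double bond C7-C6, which is drawn with C4 and C5 cis. B3LYP-D3(BJ)/def2-SVP, gas phase, for energies, geometries and harmonic frequencies alike; in this class one molecule passes through the saddle point, and both barriers count from the reactant at its lowest located minimum. No vibration is ever at rest; what all of them keep at absolute zero is the zero-point energy, and its change enters the barrier. -3.2 kcal/mol: that is the correction of this step, whose barrier is 32.9 kcal/mol in electronic energy and 29.7 kcal/mol with zero-point energy. Over 646 counted steps of the class: a median correction of -3.1 kcal/mol, -3.6 kcal/mol to -2.5 kcal/mol for four in five; this step's correction lies inside that range. On a further step of the class take 3.1 kcal/mol off the electronic barrier and keep a margin of 0.6 kcal/mol: that held in at least four of five counted steps. 32.9 kcal/mol less 3.1 kcal/mol leaves 29.8 kcal/mol; computed: 29.7 kcal/mol; the gap, 0.1 kcal/mol, lies inside the margin.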